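Notes to self on the hydrogen loss from `O=C1[CH2:3][C@H]2N[C@@H:6]12`, starting with what the drawing shows. The skeleton is a four-membered ring carrying a ketone, fused to a three-membered ring that holds the nitrogen. C6 is one of the two carbons shared by both rings. It is bonded to the ring nitrogen and to the carbonyl carbon, and it bears H6. C3 is the methylene carbon on the other side of the carbonyl carbon, and H3 is one of its hydrogens. With labels the step is `O=C1[CH2:3][C@H]2N[C@@H:6]12>>[H][H].[O-]C1=[CH:3][C@H]2N[C+:6]12`.

Three bonds change. C6-H6 breaks, C3-H3 breaks, and H3-H6 forms, which releases `[H][H]`. The fragment that remains, `[O-]C1=[CH:3][C@H]2N[C+:6]12`, is drawn with a negative oxygen, a double bond from the former carbonyl carbon to C3, and a positive charge on C6. Both rings are still there. The reacting atoms close a ring of five atoms at the transition state.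

What would one expect from the structures alone? The forecaster reasoned that H6 would leave as a hydride, since the nitrogen lone pair next to C6 could support the cation left there. It reasoned that H3 would leave as a proton, with the negative charge passing to the oxygen. The forecaster argued that separating charge with no solvent around should be costly, so the transition state should look like the product and sit late. The forecaster expected a very costly loss of hydrogen, since two bonds to hydrogen would have to break in a geometry poorly set for overlap. On sequence, the forecaster thought that C6-H6 would lengthen ahead of the forming of H3-H6, since the lone pair could compensate from the start. The forecaster pictured a path in two stages through a single saddle, with the stretching of C6-H6 expected to come before the coupling of the two hydrogens.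

Conventions before any numbers. For energies: unless something else is named, an energy here is an electronic energy at B3LYP-D3(BJ)/def2-SVP in the gas phase, and a barrier is counted from the minimum at the reactant end of the path. For bonding: by bond order is meant the Wiberg bond order in the IAO basis, by charge the IAO charge.

Now along the path from the reactant end. The thing to look at near the start of the stretch is the distance between the two hydrogens, set beside the two carbon-hydrogen bonds. The calculation gives that 6% into the stretch of the path in which the bonds change, the electronic energy at B3LYP-D3(BJ)/def2-SVP in the gas phase stands at 61.3 kcal/mol above the minimum at the reactant end of the path; H3-H6 is 2.17 Å long (bond order 0.00), C6-H6 is 1.10 Å long (0.92), C3-H3 is 1.40 Å long (0.77).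

Where does the saddle lie? The calculation finds that the transition state comes at 54% of the stretch of the path in which the bonds change. Its height comes out as a barrier of 123.4 kcal/mol in electronic energy above the minimum at the reactant end of the path at B3LYP-D3(BJ)/def2-SVP in the gas phase. On the same geometry the second method gives a barrier of 129.4 kcal/mol in electronic energy above the minimum at the reactant end of the path at ωB97M-V/def2-TZVP//B3LYP-D3(BJ)/def2-SVP in the gas phase. Against that height, the blind forecast of 80.0 kcal/mol for the barrier in electronic energy above the minimum at the reactant end of the path at B3LYP-D3(BJ)/def2-SVP in the gas phase came out 43.4 kcal/mol too low. On the position of the saddle, the blind forecast that the transition state would be late does not hold: judged by how far the bond changes have come, the transition state is central.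

At the saddle itself the calculation gives one comparison among the bonds: C3-H3 is further along than H3-H6 at the transition state.

Next, the far end of the stretch, where the question is what remains of the two carbon-hydrogen contacts and how the hydrogen molecule looks. There the calculation gives that 96% into the stretch of the path in which the bonds change, the electronic energy at B3LYP-D3(BJ)/def2-SVP in the gas phase stands at 99.7 kcal/mol above the minimum at the reactant end of the path; H3-H6 is 0.80 Å long (bond order 0.90), C6-H6 is 1.89 Å long (0.08), C3-H3 is 2.55 Å long (0.02).

On the shape of the path, the blind forecast that the path would run in two stages does not hold: the path runs in one stage. On the sequence, the forecast that C6-H6 would change before H3-H6 along the path stays open: the calculation does not settle it.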